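What happens in this step, and how far does its barrier depend on the kind of calculation behind it?

Let us begin with the drawing, `C=[C:2]([C:6]#N)/[C:8](C)=[N:9]/O>>C=[C:2]=[C:8](C)[N:9](O)[C:6]#N`, and with the groups on and next to the reacting atoms. What is called its class here: steps of two public data sets, computed anew, whose bonds form, break and change in order between the same elements and in the same pattern as this one's.

Take the reactant atom by atom. C2 carries a double bond to a methylene end, the cyano group through C6, and a single bond to C8. C8 carries a methyl group, that single bond to C2, and a double bond to N9. N9 carries a hydroxyl group beside that double bond. C6 is joined to C2 by a single bond and to its own nitrogen by a triple bond. The molecule is an oxime of a ketone with an alkene attached at the oxime carbon. It has no ring as drawn and no formal charges, and the product is an isomer of it.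

Four bonds change in this one step. One bond forms and one breaks: N9-C6 forms, and C2-C6 breaks. C8-C2 rises to a double bond, and C8-N9 drops to a single bond. The cyano group, with its triple bond intact, passes from C2 to N9. The methyl group stays on C8, and the hydroxyl group stays on N9. At the saddle point the reacting atoms C2, C6, N9 and C8 form a ring of four atoms.

The product is an allene, with two adjacent double bonds running from the methylene end through C2 to C8. C2 now bears those two double bonds and no substituent, and N9 now bears the cyano group, the hydroxyl group and C8.

Both barriers are electronic energies in the gas phase, counted from the minimum at the reactant end of the path, on geometries from B3LYP-D3(BJ)/def2-SVP. This step's barrier reads 81.0 kcal/mol at M06-2X/def2-TZVP and 80.9 kcal/mol at ωB97M-V/def2-TZVP, a move by -0.1 kcal/mol. In its class, 282 steps computed alike, the same change comes to -0.1 kcal/mol in the median and to between -0.8 kcal/mol and +1.0 kcal/mol in eight of ten: this step lies inside that span. Between M06-2X/def2-TZVP and ωB97M-V/def2-TZVP the class's median move is small, -0.1 kcal/mol: on a next step of this class computed alike it is the allowance that counts: 1.1 kcal/mol around the barrier at M06-2X/def2-TZVP with the median added, as in eight of ten or more of these steps. On this step itself 81.0 kcal/mol with the median added gives 80.9 kcal/mol, 0.0 kcal/mol from the 80.9 kcal/mol at ωB97M-V/def2-TZVP: within that allowance; without the median added the miss is 0.1 kcal/mol; this step is itself among the 282 steps counted.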